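`[OH:9][CH3:1].[H]/[N:5]=[C:4](\C)C(C)N`

The imine carbon C4 carries a methyl group and is joined to a neighbouring carbon that bears a methyl group and an amino group. C4 is doubly bonded to N5, and N5 bears one hydrogen. In the other partner, methanol, C1 bears three hydrogens, one of them H1, and is singly bonded to O9, whose hydroxyl hydrogen is H9. Neither partner carries a formal charge. Drawn with labels, the reaction is `[OH:9][CH3:1].[H]/[N:5]=[C:4](\C)C(C)N>>[O:9]=[CH2:1].CC(N)[CH:4](C)[NH2:5]`.

Two bonds form, C4-H9 and N5-H1, and two break, O9-H9 and C1-H1. C1-O9 rises to a double bond and C4-N5 drops to a single bond. On the product side, C4 bears the former H9 along with its methyl group and its neighbouring carbon, and N5 bears two hydrogens, the former H1 among them. C1 keeps two hydrogens and O9 keeps none. The hydroxyl hydrogen thus ends on carbon and the carbon-bound hydrogen on nitrogen. The reacting atoms O9, H9, C4, N5, H1 and C1 form a ring of six atoms at the transition state.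

The forecaster argued that the natural pairing would send the carbon-bound hydrogen to the imine carbon as a hydride and the hydroxyl proton to the basic nitrogen. It reasoned that the crossed pairing drawn here would get no help from the charge distribution of the imine. The forecaster expected the methyl and aminoethyl groups on C4 to make that carbon a poorer acceptor of H9. The forecaster concluded that the barrier would lie above that of the matched pathway. It expected strong asynchrony from this mismatch. The forecaster reasoned that H1 would travel toward N5 first. It expected carbanion character to build up on C4 and oxonium character on oxygen. It argued that H9 would hop to C4 only after this. The forecaster concluded that C1-H1 would change before N5-H1. It expected a late transition state with the carbon-hydrogen bond largely broken. It expected the path from the single transition state to unfold in two stages.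

Two conventions apply to all that comes next. The level is B3LYP-D3(BJ)/def2-SVP in the gas phase and the energies are given in electronic energy, unless something else is named; a barrier is counted from the complex of the two partners. Bond orders are Wiberg bond orders in the IAO basis and charges are IAO charges.

The path is followed along the stretch in which the four bonds to hydrogen change. A point near the start of that stretch comes up for inspection. The atoms to watch are H9, on its way from O9 to C4, and H1, on its way from C1 to N5. At 2% of the stretch of the path in which the bonds change the electronic energy at B3LYP-D3(BJ)/def2-SVP in the gas phase is 29.0 kcal/mol above the complex of the two partners, with C4-H9 at 1.71 Å (bond order 0.08), N5-H1 at 1.67 Å (0.10), O9-H9 at 0.99 Å (0.80), C1-H1 at 1.10 Å (0.85).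

Where along this stretch is the top of the climb? The transition state lies at 35% of the stretch of the path in which the bonds change. How high is it? In the calculation the saddle point carries a barrier in electronic energy above the complex of the two partners at B3LYP-D3(BJ)/def2-SVP in the gas phase that comes to 52.5 kcal/mol. Beside it stands a barrier in electronic energy above the complex of the two partners at ωB97M-V/def2-TZVP//B3LYP-D3(BJ)/def2-SVP in the gas phase that comes to 60.1 kcal/mol. The blind forecast of 58.0 kcal/mol for the barrier in electronic energy above the complex of the two partners at B3LYP-D3(BJ)/def2-SVP in the gas phase was 5.5 kcal/mol too high.

What do the four bonds look like at that saddle point? At 35% of the stretch of the path in which the bonds change the electronic energy at B3LYP-D3(BJ)/def2-SVP in the gas phase is 52.5 kcal/mol above the complex of the two partners, with C4-H9 at 1.42 Å (bond order 0.34), N5-H1 at 1.20 Å (0.58), O9-H9 at 1.15 Å (0.54), C1-H1 at 1.46 Å (0.35). Set against the other bonds, at the transition state, N5-H1 is further along than C4-H9, and N5-H1 is further along than O9-H9 at the transition state. For C1-H1, C1-H1 is further along than C4-H9 at the transition state, and at the transition state, O9-H9 is less advanced than C1-H1. Its place on the path: the blind forecast that the transition state would be late does not hold: judged by how far the bond changes have come, the transition state is central.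

Do the bonds change together or one after the other? For the bonds to H1, C1-H1 is half changed at 30% of the stretch of the path in which the bonds change, and N5-H1 is half changed at 30% of that stretch. For the bonds to H9, O9-H9 is half changed at 42% of that stretch, and C4-H9 is half changed at 40% of that stretch. On their sequence, the blind forecast that C1-H1 would change before N5-H1 along the path stays open: the calculation does not settle it. The forecast that the path would run in two stages does not hold: along the path the bonds change in one stage.

The remaining point lies near the close of the stretch. The bonds to look at there are the new ones to H9 and H1 at C4 and N5, next to O9-H9 and C1-H1. At 97% of the stretch of the path in which the bonds change the electronic energy at B3LYP-D3(BJ)/def2-SVP in the gas phase is 23.1 kcal/mol above the complex of the two partners, with C4-H9 at 1.10 Å (bond order 0.84), N5-H1 at 1.02 Å (0.91), O9-H9 at 1.66 Å (0.08), C1-H1 at 2.19 Å (0.02). At 97% of that stretch the path is not yet at its end: the energy there lies 10.4 kcal/mol above the minimum at the product end of the path. The calculation gives a reaction energy of 12.7 kcal/mol in electronic energy between the minima at the two ends of the path at B3LYP-D3(BJ)/def2-SVP in the gas phase.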